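On seeing the two reactants, the forecaster thought of a four-centre addition, and it reasoned that the formyl carbon-hydrogen bond would add to the carbon-carbon double bond of the other reactant. Let me put the structures in front of you. The reactants are `O=[C:8]=[CH2:1]` and `O=[CH:6]NO`, and the product is the single molecule `O=[CH:8][CH2:1][C:6](=O)NO`. What has to change between these pictures? C8-H6 forms. C1-C6 forms. C6-H6 breaks. The four reacting atoms, C1, C8, H6 and C6, make up a ring of four at the transition state.

Now the reasoning, kept short. The forecaster reasoned that C6 would behave as an amide-like carbonyl carbon. It thought the nitrogen lone pair and the hydroxyl group on nitrogen should make C6 a poorer electrophile, and that the hydrogen on it would be held more firmly. To the forecaster this counted against the step. The forecaster pictured a tight four-membered arrangement, and it expected poor overlap for a hydrogen that has to move over a pi bond. It judged that such an addition would carry a high barrier in spite of an exothermic balance. On geometry, the forecaster expected the carbon-carbon bond to be only partly made at the saddle point, and it expected the hydrogen to sit roughly equally between its two carbons. The forecaster held that an exothermic step with a synchronous geometry should give a central transition state.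

What does the saddle point look like? The calculation gives 1.85 Å for C8-H6 and 1.62 Å for C1-C6 and 1.26 Å for C6-H6 at the transition state. So the hydrogen sits nearer to C6 than to C8, whereas the forecaster had expected it roughly midway. Lengths are one measure, and bond orders are another. A word on terms: by bond order is meant the Wiberg bond order in the IAO basis, by charge the IAO charge, at B3LYP-D3(BJ)/def2-SVP on the data set's geometries. The calculation gives a bond order of 0.79 for C1-C6 at the transition state, a bond order of 0.64 for C6-H6 and a bond order of 0.16 for C8-H6. The fourth side of the ring is the former double bond of the ketene, and there the calculation gives a bond order of 1.12 for C1-C8. How far has each bond come? For the carbon-carbon bond, C1-C6 has made 84% of its change in bond order. For the two bonds to hydrogen, C6-H6 has made 27% of its change in bond order, and C8-H6 has made 18% of its change in bond order. Set the carbon-carbon bond beside each of them: at the transition state, C8-H6 is less advanced than C1-C6, and at the transition state, C6-H6 is less advanced than C1-C6. The saddle point is thus less synchronous than the forecaster expected. As one figure for the ring, on average the three forming and breaking bonds stand at 43% of their change in bond order at the transition state. Where does the charge sit? The calculation puts -0.36 e on C1 and 0.50 e on C8. It also puts 0.32 e on C6 and -0.03 e on H6.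

Now you need energies, and a convention for them: energies are given in electronic energy at B3LYP-D3/TZVP in the gas phase, unless something else is named, and a barrier is counted from the separate reactants, each as the data set optimised it on its own. The energies are the RGD1 data set's own, at B3LYP-D3/TZVP; the set assigned the saddle point to this reaction with a trained classifier and reports no path followed from it at a DFT level; bond orders and charges are ours, at B3LYP-D3(BJ)/def2-SVP on the data set's geometries. How high is the climb? The calculation gives a barrier of 53.8 kcal/mol in electronic energy at B3LYP-D3/TZVP in the gas phase (above the separate reactants, each as the data set optimised it on its own). For the balance of the two sides it gives a reaction energy of -24.2 kcal/mol in electronic energy at B3LYP-D3/TZVP in the gas phase (between the molecules of the two sides, each as the data set optimised it on its own). For the back reaction it gives a 77.9 kcal/mol reverse barrier in electronic energy at B3LYP-D3/TZVP in the gas phase (above the product as the data set optimised it on its own).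

That leaves the guesses, one at a time. On the height: the blind forecast of 42.0 kcal/mol for the barrier in electronic energy at B3LYP-D3/TZVP in the gas phase (above the separate reactants, each as the data set optimised it on its own) came out 11.8 kcal/mol too low. On the new bond to hydrogen: the blind forecast of 1.40 Å for C8-H6 at the transition state came out 0.45 Å too short. On the new carbon-carbon bond: the forecast of 2.10 Å for C1-C6 came out 0.48 Å too long. On the look of the saddle point: the blind forecast that the transition state would be central holds: the saddle point is central.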